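Begin with what the forecaster could see: the structures, the bonds that change, the level and the medium, and not one number of the calculation. So you have a drawing and your own head. The drawing is this: `Fc1cccc([C:3]([CH:1]=[C:4]=[O:2])=[O:9])c1.[CH:7]#[CH:6]>>Fc1cccc(-[c:3]2[cH:1][c:4](=[O:2])[cH:6][cH:7][o:9]2)c1`. The step drawn here, read from left to right, is a [4+2] cycloaddition of an alpha-oxoketene with an alkyne to a 4H-pyran-4-one. Partner A is `[O:2]=[C:4]=[CH:1][C:3](=[O:9])c1cccc(F)c1`, which bears C1, O2, C3, C4 and O9, and partner B is `[CH:7]#[CH:6]`, which bears C6 and C7.

Read it atom by atom. In partner A, O9 is bonded to C3, C3 to C1, and C1 to C4, which carries O2. The fluorine-bearing ring hangs on C3. Partner B offers C6 and C7, joined by a triple bond. Two bonds form, O9-C7 and C4-C6. The product carries a six-membered ring.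

What would you make of that? The forecaster pictured a single concerted event. The forecaster reasoned that C4 was the most electrophilic site of the chain. It reasoned that O9 was a much weaker partner for an unpolarized carbon. C4-C6 should then be considerably more developed than O9-C7 at the saddle point. The forecaster argued that partner B was unactivated and that partner A had to distort from its near-linear ketene geometry. The forecaster judged that those two costs would give the step its barrier. The forecaster concluded that partly formed bonds and a strongly exothermic outcome would put the transition state in a central position.

Now open the calculation and ask what kind of path you have. The path has a single stage, and its saddle point carries a single imaginary frequency of 467i cm-1. Energies come next. Barriers are counted from the separated molecules; unless something else is named they are given in electronic energy, in the gas phase, at B3LYP-D3(BJ)/def2-TZVP//B3LYP-D3(BJ)/def2-SVP. Across the whole step the calculation gives a reaction energy of -57.1 kcal/mol in electronic energy between the separate, relaxed molecules of the two sides at B3LYP-D3(BJ)/def2-TZVP//B3LYP-D3(BJ)/def2-SVP in the gas phase.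

What do the two partners pay to reach the saddle point? The 16.0 kcal/mol of electronic energy to distort partner A, the 7.9 kcal/mol of electronic energy to distort partner B and the electronic interaction energy of -9.3 kcal/mol between them add up to the barrier of 14.6 kcal/mol in electronic energy above the separated molecules at B3LYP-D3(BJ)/def2-SVP in the gas phase. And how high is the barrier? The barrier in electronic energy above the separated molecules in the gas phase, always with the saddle point and the minima on both sides as optimised at B3LYP-D3(BJ)/def2-SVP, comes to 14.6 kcal/mol at B3LYP-D3(BJ)/def2-SVP, 19.4 kcal/mol at M06-2X/6-31G(d), 22.4 kcal/mol at ωB97X-D/6-311+G(d,p), 20.1 kcal/mol at ωB97X-D/def2-SVP and 17.8 kcal/mol at B3LYP-D3(BJ)/def2-TZVP. The blind forecast of 27.0 kcal/mol for the barrier in electronic energy above the separated molecules at B3LYP-D3(BJ)/def2-TZVP//B3LYP-D3(BJ)/def2-SVP in the gas phase came out 9.2 kcal/mol too high.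

Turn to the geometry, and take the carbon-carbon bond to begin with. The path runs to C4-C6 at 1.47 Å at the product end of the path, and the optimised saddle point has C4-C6 at 2.08 Å at the transition state. The forecast of 2.05 Å for C4-C6 came out 0.03 Å too short, which counts as a hit. What about the carbon-oxygen bond? The path runs to O9-C7 at 1.35 Å at the product end of the path, and the saddle point has O9-C7 at 2.18 Å at the transition state. The forecast of 2.55 Å for O9-C7 came out 0.37 Å too long.

Which pairing of frontier orbitals lies closer? The gap from the HOMO of partner A to the LUMO of partner B at B3LYP-D3(BJ)/def2-SVP, 8.1 eV, is larger than the gap from the HOMO of partner B to the LUMO of partner A at B3LYP-D3(BJ)/def2-SVP, 5.9 eV. Now the electrons, and a word on the scale you will read them on. The bond orders are of Wiberg's kind, in the IAO basis and the charges are IAO charges, at B3LYP-D3(BJ)/def2-SVP. Which way does charge move? Partner B has given up 0.13 e of charge at the transition state, and partner A has taken up 0.13 e of charge at the transition state.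

Next, watch the motion at the saddle point. C4-C6 makes up 72% of the stretching of the two forming bonds in the imaginary mode, and O9-C7 makes up 28% of the stretching of the two forming bonds in the imaginary mode. And the new bonds themselves? The bond order of O9-C7 at the transition state, 0.19, is smaller than that of C4-C6, 0.33. Measured against the product, O9-C7 has covered 16% of the way to its product bond order at the transition state, and C4-C6 has covered 31% of the way to its product bond order. On average the two forming bonds stand at 24% of their change in bond order, with a synchronicity of 0.69 at the transition state.

So where on the path does the saddle point stand? The blind forecast that the transition state would be central does not hold: the saddle point is early.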